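What the forecaster could see was the drawn reaction, `O=[C:9]1[NH:6][CH2:1][NH:2]1>>[NH:6]=[CH2:1].O=[C:9]=[NH:2]`, the list of bonds that change, the method and the medium. What stayed hidden was every calculated quantity: energies, distances, bond orders, charges. The case is therefore a clean test of how much can be read from structure alone.

The reactant `O=[C:9]1[NH:6][CH2:1][NH:2]1` is a ring of four atoms: the carbonyl carbon C9, the two nitrogens N2 and N6, and the methylene carbon C1. Each nitrogen carries one hydrogen and is bonded to both carbons. In the step under discussion C1-N2 breaks and N6-C9 breaks, and the ring falls into two fragments, `[CH2:1]=[NH:6]` and `[NH:2]=[C:9]=O`. In the drawn products C1-N6 rises to a double bond and N2-C9 rises to a double bond. The two bonds that are cut lie opposite each other in the ring, and they are not equivalent: one joins a nitrogen to the methylene carbon, the other joins a nitrogen to the carbonyl carbon.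

From this inequivalence the forecaster reasoned toward the geometry. It reasoned that cleavage of C1-N2 would leave positive character on C1, and that the lone pair of N6 could support it. The forecaster argued that the matching negative character on N2 would be spread into the adjacent carbonyl group. A start at N6-C9 was thought to place charge where it would find poorer support, and the forecaster judged this bond to be the stiffer of the two through its amide character. One would therefore expect C1-N2 to be stretched beyond any bonding contact at the saddle point, while N6-C9 should be lengthened only somewhat past an ordinary single bond. For the energy, the forecaster pictured a fragmentation of a four-membered ring that would be costly, and it thought that the push-pull distribution of charge would take something off the cost. The forecaster concluded that a saddle point with one bond almost gone, the other only starting and the new pi bonds partly made should count as central.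

The geometry comes first. The reacting atoms form a ring of four atoms at the transition state, and the starting distances give the reference: the optimised structure has C1-N2 measuring 1.47 Å at the reactant end of the path and N6-C9 measuring 1.41 Å. At the saddle point the calculation finds C1-N2 measuring 2.20 Å at the transition state. On that distance, the forecast of 2.20 Å for C1-N2 is exactly the calculated value and counts as a hit. The opposite bond of the ring appears with N6-C9 measuring 1.55 Å. The forecast of 1.65 Å for N6-C9 is 0.10 Å longer than the calculated value and counts as a hit.

Distances alone do not tell how much bonding is left, and for that a convention is needed: charges are IAO charges and bond orders are Wiberg bond orders in the IAO basis, at B3LYP-D3(BJ)/def2-SVP. The breaking bonds show a C1-N2 bond order of 0.36 at the transition state and an N6-C9 bond order of 0.77. The two bonds that remain in the fragments show a C1-N6 bond order of 1.51 and an N2-C9 bond order of 1.44. Expressed as progress, C1-N2 has made 64% of its change in bond order, whereas N6-C9 has made 29% of its change in bond order. The charges can be followed atom by atom between the two points of the path. The nitrogen that departs from the methylene carbon goes from N2 with a charge of -0.40 e at the reactant end of the path to N2 with a charge of -0.57 e at the transition state. Its counterpart goes from N6 with a charge of -0.40 e at the reactant end of the path to N6 with a charge of -0.29 e at the transition state. The methylene carbon goes from C1 with a charge of -0.02 e at the reactant end of the path to C1 with a charge of 0.01 e at the transition state.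

Where the saddle point lies along the whole change is the next question, and on average the two breaking bonds stand at 46% of their change in bond order. Regarding its position, the blind forecast that the transition state would be central holds: this is a central transition state.

The energies remain. For these, the level is M06-2X/def2-TZVP//B3LYP-D3(BJ)/def2-SVP in the gas phase and the energies are given in electronic energy, unless something else is named; a barrier is counted from the minimum at the reactant end of the path. Between its two ends the path has a 12.1 kcal/mol reaction energy in electronic energy between the minima at the two ends of the path at M06-2X/def2-TZVP//B3LYP-D3(BJ)/def2-SVP in the gas phase. The climb to the saddle point comes out as a barrier of 47.0 kcal/mol in electronic energy above the minimum at the reactant end of the path at M06-2X/def2-TZVP//B3LYP-D3(BJ)/def2-SVP in the gas phase. As to its height, the blind forecast of 40.0 kcal/mol for the barrier in electronic energy above the minimum at the reactant end of the path at M06-2X/def2-TZVP//B3LYP-D3(BJ)/def2-SVP in the gas phase lies 7.0 kcal/mol under the calculated value.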